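`C=C[N:7]=[N+:1]=[N-:5].C/[CH:8]=[CH:6]\OC(F)(F)F`

Ring to keep in view: N7, N1, N5, C6 and C8, five atoms, with N7, N1 and N5 from the azide and C6 and C8 from the alkene. The reaction as drawn: `C=C[N:7]=[N+:1]=[N-:5].C/[CH:8]=[CH:6]\OC(F)(F)F>>C=C[N:7]1[N:1]=[N:5][C@@H:6](OC(F)(F)F)[C@H:8]1C`. As drawn, from left to right, this step is a 1,3-dipolar cycloaddition of an azide to an alkene.

Left side first. The azide is a chain of three nitrogens, N7, N1, N5, with N7 carrying the vinyl group, N1 in the middle with a formal plus charge, and N5 at the open end with a formal minus charge. The alkene has its double bond between C8 and C6; C8 carries the methyl group and C6 carries the oxygen of the trifluoromethoxy group.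

Now the right side. Two bonds form: N7-C8 and N5-C6. Each joins an end of the nitrogen chain to a carbon of the alkene, so a ring closes in which N7 is bonded to N1 and C8, and N5 is bonded to N1 and C6. N7-N1 drops to a single bond as drawn, and C8-C6 drops to a single bond too. The vinyl group stays on N7, the methyl group stays on C8 and the oxygen stays on C6, all three outside the ring. C6 and C8 carry stereo marks in the drawing of the ring.

Conventions for these notes. Please unless the sentence names something else, read every energy as electronic energy at B3LYP-D3(BJ)/def2-SVP in the gas phase and every barrier as measured from the complex of the two partners. By bond order is meant the Wiberg bond order in the IAO basis.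

How far apart are N7 and C8, and N5 and C6, along the path? At 25% of the stretch of the path in which the bonds change, the electronic energy at B3LYP-D3(BJ)/def2-SVP in the gas phase is 19.6 kcal/mol above the complex of the two partners, with N7-C8 at 2.32 Å (bond order 0.15), N5-C6 at 2.32 Å (0.17).

Where does the transition state lie? The transition state comes at 43% of the stretch of the path in which the bonds change. And is it early or late? Early or late is judged here by the bond orders: on average the two forming bonds have come 35% of their way at the transition state (early under 40%, late over 60%), which makes it early; the place on the way, in per cent of the stretch, is a second measure.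

How high is the top of the path? The calculation gives a 22.5 kcal/mol barrier at B3LYP-D3(BJ)/def2-SVP in the gas phase, in electronic energy, above the complex of the two partners. Right beside it goes a 27.0 kcal/mol barrier at ωB97M-V/def2-TZVP//B3LYP-D3(BJ)/def2-SVP in the gas phase, in electronic energy, above the complex of the two partners.

Along the path the bonds change in one stage.

Then N7 with C8 and N5 with C6 once more: at 99% of the stretch of the path in which the bonds change, the electronic energy at B3LYP-D3(BJ)/def2-SVP in the gas phase is 11.3 kcal/mol below the complex of the two partners, with N7-C8 at 1.61 Å (bond order 0.88), N5-C6 at 1.53 Å (0.95).

From the point at 99% of that stretch the energy has 9.3 kcal/mol yet to fall to the minimum at the product end of the path. The whole path has a reaction energy of -20.6 kcal/mol at B3LYP-D3(BJ)/def2-SVP in the gas phase, in electronic energy, between the minima at the two ends of the path.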